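`C[C:12](O)=[O:10].[H]/[N:8]=[CH:5]/C>>C[C@:12]1(O)[O:10][C@@H:5](C)[NH:8]1` is the first reaction of this case, and `N[CH:2]=[CH2:1].NO[CH:6]=O>>NO[C:6](=O)[CH2:1][CH2:2]N` is the second reaction. By how much does the barrier of the four-membered ring closure between acetic acid and an imine stand apart from that of the addition of a formyl group and its hydrogen across the double bond of an enamine, in electronic energy and in free energy?

The first reaction starts from two small molecules. One is acetic acid, `C[C:12](O)=[O:10]`: the carboxyl carbon C12 bears a methyl group, a hydroxyl group and the doubly bonded oxygen O10. The other is the imine of acetaldehyde, `[H]/[N:8]=[CH:5]/C`: the carbon C5 bears a methyl group and a hydrogen and is doubly bonded to the nitrogen N8, which carries one hydrogen of its own. The carbonyl group and the imine group add to each other crosswise. C12-N8 forms and O10-C5 forms. C12-O10 drops to a single bond, and C5-N8 drops to a single bond. The drawings show two new bonds and none that breaks outright. The product, `C[C@:12]1(O)[O:10][C@@H:5](C)[NH:8]1`, is a ring of four atoms in the sequence C12, O10, C5 and N8. C12 keeps its methyl and hydroxyl groups and now holds four single bonds, to two oxygens, one nitrogen and one carbon. C5 keeps its methyl group and its hydrogen, and N8 keeps its hydrogen and has become a ring amine. Both ring carbons are drawn as stereocentres in the product. Every hydrogen stays on the atom that carried it at the outset.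

The second reaction likewise starts from two molecules. `N[CH:2]=[CH2:1]` is an enamine, the plain vinyl amine: the methylene end C1 is doubly bonded to C2, which bears one hydrogen and an amino group. `NO[CH:6]=O` is a formate ester of hydroxylamine: the formyl carbon C6 bears the hydrogen H6, a carbonyl oxygen and an ester oxygen that carries an amino group. C6-H6 breaks. C1-C6 forms and C2-H6 forms. C1-C2 drops to a single bond. The product, `NO[C:6](=O)[CH2:1][CH2:2]N`, is an open chain. C6 is still the carbonyl carbon of the ester, now joined to the methylene carbon C1, and C2 has become a methylene carbon that holds the former H6 beside its amino group. What is new is a carbon-carbon bond and a saturated two-carbon link between the amino group and the ester.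

Read side by side, the drawings show several likenesses. Each reaction joins two molecules into one, each makes two new bonds, each uses up a double bond of the nitrogen-bearing partner, and in each the reacting atoms form a ring of four atoms at the transition state. The differences are many. The ring closure ends in a heterocycle and gives up its carbonyl double bond, whereas the formyl addition ends in a chain and keeps its carbonyl group. The ring closure joins carbon to nitrogen and carbon to oxygen, the formyl addition carbon to carbon and carbon to hydrogen. Counted off the drawings, acetic acid holds four bonds to hydrogen and the imine five, while the enamine holds five and the formate three. On the points of comparison kept in view, one or more of the bonds that form or break in the second reaction end at a hydrogen atom, in the first reaction none does; both start from two molecules and end as one.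

Each barrier is counted from the separated molecules; all stand at ωB97M-V/def2-TZVP on geometries from B3LYP-D3(BJ)/def2-SVP in the gas phase. A frequency calculation at B3LYP-D3(BJ)/def2-SVP gives the zero-point and thermal terms; the temperature is 298.15 K. From electronic energy to free energy, the first reaction's barrier in kcal/mol reads 50.6 (electronic energy), 51.7 (zero-point energy added), 50.7 (enthalpy), 64.4 (free energy, harmonic, 1 atm), 62.6 (free energy, low modes after Grimme, 1 M). From electronic energy to free energy, the second reaction's barrier in kcal/mol reads 48.1 (electronic energy), 48.4 (zero-point energy added), 47.1 (enthalpy), 60.9 (free energy, harmonic, 1 atm), 59.1 (free energy, low modes after Grimme, 1 M). Moving the standard state from 1 atm to 1 M lowers both free-energy barriers by 1.9 kcal/mol at 298.15 K (RT ln 24.46): in each reaction two molecules become one saddle point. Apart from the standard state, the last step moves the first reaction's barrier by about +0.1 and the second's by about 0.0 kcal/mol: the low modes' treatment after Grimme.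

For the ring closure and the formyl addition as drawn, adding zero-point energy moves the second reaction's barrier by +0.3 and the first reaction's by +1.1 kcal/mol: the second reaction's step is the lower by 0.8 kcal/mol. With the bonds to hydrogen already counted off the drawings, the first reaction has nine modes above 2,500 cm-1 in the two separate molecules and nine at the saddle point; the second has eight and seven; in both the first count equals the number of bonds to hydrogen atoms. Among the bonds to hydrogen, C6-H6 is the one that breaks and C2-H6 the one that forms; the modes above 2,500 cm-1 move the first reaction's barrier by +0.3 and the second's by -4.9 kcal/mol: the second reaction's part is the lower by 5.2 kcal/mol; all other modes together move the first's by +0.8 and the second's by +5.2 kcal/mol. Set against other pairs, the zero-point step is the lower where a hydrogen is among the atoms whose bonds form or break, as in 72 of 100 pairs of this kind. For additions that close a ring of four, the first reaction's zero-point step, +1.1 kcal/mol, lies between the first and the last tenth of the 346 reactions from two molecules with no hydrogen among the atoms whose bonds form or break, whose changing bonds close a ring of four: median +1.3, first and last tenth +0.5 and +2.3 kcal/mol. Hydrogen transfers from one carbon to another make up the companion set: among the 275 reactions from two molecules, where a hydrogen goes from carbon to carbon, the zero-point step has a median of -0.4 and its first and last tenth at -1.3 and +0.4 kcal/mol: the second reaction's, +0.3 kcal/mol, lies between these two tenths. Back at the opening question on the ring closure and the formyl addition, the first reaction's barrier less the second's is +2.5 kcal/mol in electronic energy and +3.5 kcal/mol in free energy (low modes after Grimme, 1 M): the gap moves by no more than 1.0 kcal/mol.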